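`CC(=O)O/[CH:9]=[CH:4]/[CH:3]=[CH2:8].FC[CH:6]=[O:2]`

What can be held fixed before anything is claimed? Both reactions start from the aldehyde `[O:2]=[CH:6]CF`, with C6 as its carbonyl carbon and O2 as its oxygen, and from a diene chain running C9, C4, C3, C8. As drawn, the acetoxy member is `CC(=O)O/[CH:9]=[CH:4]/[CH:3]=[CH2:8].FC[CH:6]=[O:2]>>CC(=O)O[C@@H:9]1[CH:4]=[CH:3][CH2:8][O:2][C@@H:6]1CF` and the hydrogen member is `[CH2:9]=[CH:4][CH:3]=[CH2:8].FC[CH:6]=[O:2]>>FC[C@@H:6]1[CH2:9][CH:4]=[CH:3][CH2:8][O:2]1`. In both, two bonds form, C9-C6 and C8-O2, and a six-membered ring closes. C4-C3 rises to a double bond, while C9-C4, C3-C8 and C6-O2 each drop to a single bond.

What differs is one group, on C9. In the hydrogen member that position holds a hydrogen, in `[CH2:9]=[CH:4][CH:3]=[CH2:8]`; in the acetoxy member it holds an acetoxy group, in `[CH2:8]=[CH:3]/[CH:4]=[CH:9]/OC(C)=O`. C9 is an atom that gains a bond, so the change sits on a reacting atom itself. What does that do to the barrier? How long is C9-C6 at the transition state in each member, and how long is C8-O2?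

Any energy needs its terms stated: energies are given in electronic energy at ωB97M-V/def2-TZVP//B3LYP-D3(BJ)/def2-SVP in the gas phase and a barrier is counted from the separated molecules, unless something else is named. For the change of group, the calculation has it that going from the hydrogen member to the acetoxy member raises the barrier in electronic energy above the separated molecules at ωB97M-V/def2-TZVP//B3LYP-D3(BJ)/def2-SVP in the gas phase by 1.2 kcal/mol, from 22.3 kcal/mol to 23.5 kcal/mol.

One energy gap leaves the structures unseen, and the saddle point of each member has to be inspected. Begin at the atom that carries the group: C9-C6 at the transition state of the hydrogen member, 2.03 Å, is shorter than that bond at the transition state of the acetoxy member, 2.10 Å. What of the other new bond, at the opposite end of the chain? There, C8-O2 at the transition state of the hydrogen member, 2.06 Å, is longer than that bond at the transition state of the acetoxy member, 1.97 Å.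

A distance is one measure, and the next question needs a definition: bond orders are Wiberg bond orders in the IAO basis, at B3LYP-D3(BJ)/def2-SVP. How much of the bonding has been made at the saddle point? The computed structures give this answer: the mean share of their change in bond order that the two forming bonds have made at the transition state of the hydrogen member, 41%, and that at the transition state of the acetoxy member, 42%, are about the same. How evenly do the two forming bonds change? The synchronicity at the transition state of the hydrogen member, 0.86, is smaller than that at the transition state of the acetoxy member, 0.95. Where along the path does the saddle point stand? The transition state is central in both members.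

Where does the step end? The reaction energy in electronic energy between the separate, relaxed molecules of the two sides at ωB97M-V/def2-TZVP//B3LYP-D3(BJ)/def2-SVP in the gas phase for the hydrogen member, -29.8 kcal/mol, and that for the acetoxy member, -29.5 kcal/mol, are about the same. And the barrier at the level of the geometry? The barrier in electronic energy above the separated molecules at B3LYP-D3(BJ)/def2-SVP in the gas phase for the hydrogen member, 16.4 kcal/mol, and that for the acetoxy member, 16.6 kcal/mol, are about the same.

Does a distance at the transition state go along with the barrier in this pair?

In this pair the lower barrier in electronic energy above the separated molecules at ωB97M-V/def2-TZVP//B3LYP-D3(BJ)/def2-SVP in the gas phase goes with the shorter C9-C6 distance at the transition state.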